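The question is how the step `c1nc[c:8]([N:4]=[N+:3]=[N-:2])[n:6]c1C1CC1>>c1nc[c:8]2[n:4][n:3][n:2][n:6]2c1C1CC1` runs, from the bonds that change to the transition state and the energy at its end. The azide group hangs on a six-membered ring with two ring nitrogens, and a cyclopropyl group sits on the same ring. The azide is bound through N4 to C8, and its chain runs on through N3 to the terminal N2. C8 has N6 as a ring neighbour, and the ring carbon on the other side of N6 bears the cyclopropyl group. The azide end N2 and the ring nitrogen N6 are thus the two atoms that meet.

The step drawn here, read from left to right, is an azide-tetrazole ring closure.

One bond forms, N6-N2, and no bond breaks as drawn. The product as drawn holds a five-membered ring fused to the six-membered one. Charges are IAO charges and bond orders are Wiberg bond orders in the IAO basis, at B3LYP-D3(BJ)/def2-SVP. Several things stay open. How far apart are N6 and N2 at the transition state? How far has the new bond come there? What has become of C8-N4 and N3-N2 by then? What do the charges on the two meeting nitrogens do on the way from the reactant? And how high is the step, and where does it end?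

The optimised saddle point has an N6-N2 distance of 1.94 Å at the transition state, and the closed ring has an N6-N2 distance of 1.35 Å at the product end of the path. The forming bond carries a bond order of 0.49 for N6-N2 at the transition state, and N6-N2 has covered 40% of the way to its product bond order. Beside it the calculation shows a bond order of 1.20 for C8-N4 and a bond order of 2.05 for N3-N2. This is an early transition state.

Turning to the charges, the ring nitrogen carries a charge of -0.32 e on N6 at the reactant end of the path and then a charge of -0.17 e on N6 at the transition state. The azide end carries a charge of -0.13 e on N2 at the reactant end of the path and then a charge of -0.09 e on N2 at the transition state.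

For the energies, the level is ωB97M-V/def2-TZVP//B3LYP-D3(BJ)/def2-SVP in the gas phase, the energies are given in electronic energy and a barrier is counted from the minimum at the reactant end of the path, unless something else is named. The step costs a barrier of 20.7 kcal/mol at ωB97M-V/def2-TZVP//B3LYP-D3(BJ)/def2-SVP in the gas phase, in electronic energy, above the minimum at the reactant end of the path. It ends with a reaction energy of -1.8 kcal/mol at ωB97M-V/def2-TZVP//B3LYP-D3(BJ)/def2-SVP in the gas phase, in electronic energy, between the minima at the two ends of the path.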